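I begin with the drawing: `c1c(N)ccc(c1)S(=O)(=O)c1c(C)cc(c[c:2]1[O-:7])C.[CH3:3][Br:5]>>c1(C)cc(C)c(S(=O)(=O)c2ccc(N)cc2)[c:2](c1)[O:7][CH3:3].[Br-:5]`.

The forecaster pictured O7 attacking C3 with bromide leaving from the opposite side. In kind, the step is a substitution of halide by an aryloxide.

I check the structures. O7 sits on C2 and carries the negative charge as drawn. The ring carbon next to C2 bears the sulfonyl group. Two methyl groups stand on the same ring. The sulfur links to a second ring with an amino group. C3 is a methyl carbon bonded to Br5. O7-C3 forms. C3-Br5 breaks.

I turn to the nucleophile. The forecaster reasoned that the charge on O7 would spread into the ring. It thought the sulfonyl group would withdraw further density. It argued that the ring methyl groups and the amino-substituted ring would donate only slightly. It judged the oxygen a stabilised anion, softer and weaker than a simple alkoxide. The forecaster expected a barrier above that of an unstabilised alkoxide.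

Next comes the shape of the transition state. The forecaster reasoned that a stabilised anion would make the step only moderately exothermic. It concluded that the transition state would be fairly central. The forecaster expected C3-Br5 to stretch beyond its length in the reactant. It expected O7-C3 to show a similar or slightly larger relative extension beyond its length in the product. The forecaster guessed one barrier and one length for each of these two bonds.

Now I turn to the calculation. A neural network potential named OrbMol v2 supplied energies and coordinates. For the energies, counting starts at the complex of the two partners, in gas-phase electronic energy, unless said otherwise.

How high is the step? I read a barrier of 12.1 kcal/mol. The blind guess of 15.0 kcal/mol for the barrier lies 2.9 kcal/mol over the calculated value. The barrier rests on a single starting conformer.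

What does the transition state look like? The geometry has an angle O7-C3-Br5 of 175° at the saddle. GFN2-xTB supplied the Wiberg bond orders and the charges.

Then the charge on each reactant. The substrate has given up charge at the saddle point, and the bromomethane has taken up charge at the transition state.

Then the bonds. Around the reacting carbon I read an O7-C3 bond order of 0.33 at the transition state and a C3-Br5 bond order of 0.56. On the ring side, the structure shows a C2-O7 bond order of 1.32.

Now the lengths, bond by bond. The bond to bromine opens the list. The reactant picture gives a C3-Br5 distance of 1.96 Å at the reactant end of the path. Then comes a C3-Br5 distance of 2.37 Å in the transition structure. The guess of 2.35 Å for C3-Br5 is 0.02 Å shorter than the calculated value.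

I move to the bond to oxygen. The product shows O7-C3 of length 1.43 Å at the path's product end. Against that stands an O7-C3 distance of 2.03 Å at the transition state. The guess of 2.00 Å for O7-C3 is 0.03 Å shorter than the calculated value. The relative extension of O7-C3 exceeds that of C3-Br5 by more than the forecast of "similar or slightly larger" suggested. The potential aims to copy ωB97M-V in def2-TZVPD.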